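`C1CC1[C:3]([CH:5]=[CH2:4])=[CH2:6].CO/[CH:2]=[CH:7]/C#N`

C3 carries a cyclopropyl ring and a double bond to C6, and its neighbour C5 has a double bond to C4. In the other molecule, C2 bears a methoxy group, C7 bears a cyano group, and a double bond joins the two carbons. The whole step is `C1CC1[C:3]([CH:5]=[CH2:4])=[CH2:6].CO/[CH:2]=[CH:7]/C#N>>CO[C@@H:2]1[CH2:6][C:3](C2CC2)=[CH:5][CH2:4][C@H:7]1C#N`.

What changes between the two sides? Two bonds form, C4-C7 and C6-C2, and the product has a six-membered ring. C5-C3 rises to a double bond, while C4-C5, C3-C6 and C7-C2 each drop to a single bond.

As drawn, from left to right, this step is a Diels-Alder reaction.

What might the structures promise? The forecaster reasoned that the cyano group would make the alkene a reasonable partner, and that the methoxy group would partly cancel this activation. It thought the cyclopropyl group should raise the reactivity of the diene slightly. The barrier was thought to lie somewhat above that of an alkene with the cyano group alone. The forecaster expected two pi bonds turning into two sigma bonds to set the reaction energy, and it expected the substituents to change this only slightly.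

How high is the climb? Throughout, energies are given in electronic energy at ωB97M-V/def2-TZVP//B3LYP-D3(BJ)/def2-SVP in the gas phase and a barrier is counted from the separated molecules, unless something else is named. The transition state is endo, and its reacting atoms form a ring of six atoms. The calculation gives a barrier of 25.3 kcal/mol above the separated molecules, in electronic energy at ωB97M-V/def2-TZVP//B3LYP-D3(BJ)/def2-SVP in the gas phase. The blind forecast of 20.5 kcal/mol for the barrier in electronic energy above the separated molecules at ωB97M-V/def2-TZVP//B3LYP-D3(BJ)/def2-SVP in the gas phase was 4.8 kcal/mol too low.

Does that figure stay put when the kind of energy changes? With zero-point energy included, the saddle point stands at a barrier of 26.6 kcal/mol above the separated molecules, in electronic energy with zero-point energy at ωB97M-V/def2-TZVP//B3LYP-D3(BJ)/def2-SVP in the gas phase. Next comes a barrier of 25.9 kcal/mol above the separated molecules, in enthalpy at ωB97M-V/def2-TZVP//B3LYP-D3(BJ)/def2-SVP in the gas phase.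

The free energy of activation is the free energy of the saddle point minus that of the reactants in their chosen standard state. Its first value is a barrier of 40.0 kcal/mol above the separated molecules, in free energy (harmonic, 1 atm) at ωB97M-V/def2-TZVP//B3LYP-D3(BJ)/def2-SVP in the gas phase. Grimme's handling of the low modes yields a barrier of 40.6 kcal/mol above the separated molecules, in free energy (low modes after Grimme, 1 atm) at ωB97M-V/def2-TZVP//B3LYP-D3(BJ)/def2-SVP in the gas phase. With the standard state changed as well, the figure is a barrier of 38.7 kcal/mol above the separated molecules, in free energy (low modes after Grimme, 1 M) at ωB97M-V/def2-TZVP//B3LYP-D3(BJ)/def2-SVP in the gas phase.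

What happens if the structures stay fixed and the method changes? One set of structures, the saddle point and the minima on both sides as optimised at B3LYP-D3(BJ)/def2-SVP, gives a barrier in electronic energy above the separated molecules in the gas phase of 18.5 kcal/mol at B3LYP-D3(BJ)/def2-SVP, 28.7 kcal/mol at B3LYP/6-31G(d), 22.7 kcal/mol at M06-2X/6-311+G(d,p), 22.6 kcal/mol at ωB97X-D/def2-SVP and 25.3 kcal/mol at ωB97M-V/def2-TZVP.

Does a surrounding medium move the barrier? At B3LYP-D3(BJ)/def2-SVP, in electronic energy, the SMD (solvation model based on density) continuum model of acetonitrile in place of the gas phase moves the barrier, counted from the separated molecules, by 0.1 kcal/mol: the two values count as about the same. At B3LYP-D3(BJ)/def2-SVP, in electronic energy, the SMD (solvation model based on density) continuum model of toluene in place of the gas phase moves the barrier, counted from the separated molecules, by 0.5 kcal/mol: the two values count as about the same.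

Where does the step lead? The path ends with a reaction energy of -31.9 kcal/mol between the minima at the two ends of the path, in electronic energy at ωB97M-V/def2-TZVP//B3LYP-D3(BJ)/def2-SVP in the gas phase. The two sides show a reaction energy of -41.9 kcal/mol between the separate, relaxed molecules of the two sides, in electronic energy at ωB97M-V/def2-TZVP//B3LYP-D3(BJ)/def2-SVP in the gas phase. The blind forecast of -38.0 kcal/mol for the reaction energy in electronic energy between the separate, relaxed molecules of the two sides at ωB97M-V/def2-TZVP//B3LYP-D3(BJ)/def2-SVP in the gas phase was 3.9 kcal/mol too high.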